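Let us put the reaction on the board: `C/[N+:9]([CH2-:7])=[CH:2]\[c:1]1ccc([N+](=O)[O-])cc1.C[C:6]#[CH:8]>>C[N:9]1[CH2:7][CH:8]=[C:6](C)[C@H:2]1[c:1]1ccc([N+](=O)[O-])cc1`. C2 carries the 4-nitrophenyl ring, N9 next to it carries a methyl group, and C7 is a methylene end. On the other molecule, `[CH:8]#[C:6]C`, C6 carries a methyl group and C8 carries a hydrogen. Two bonds form, C2-C6 and C7-C8, and a ring of five atoms closes. Our second member is the same reaction with plain phenyl on C2: `C/[N+:9]([CH2-:7])=[CH:2]\c1ccccc1.C[C:6]#[CH:8]>>C[N:9]1[CH2:7][CH:8]=[C:6](C)[C@@H:2]1c1ccccc1`. The nitro group is the one change; it sits at the para position of the ring on C2, on no reacting atom and next to none.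

The forecaster reasoned that the nitro group would draw electron density away from C2 and lower the filled frontier orbital of that partner. It reasoned that this would widen the gap to the empty orbital of propyne and weaken the main orbital interaction. The forecaster argued that the nitro group would also stabilise the starting molecule by spreading negative charge onto its oxygens, and that more energy would be needed to localise electrons at C2. The forecaster expected the phenyl member to have the lower barrier, and it guessed a size for the gap from the weak polarisation of propyne and the para position of the nitro group.

We need our frame for energies now: unless the sentence names something else, read every energy as electronic energy at ωB97M-V/def2-TZVP on geometries from B3LYP-D3(BJ)/def2-SVP in the gas phase and every barrier as measured from the separated molecules. As for which member sits where, the blind forecast that the phenyl member would have the lower barrier holds: the barrier in electronic energy above the separated molecules at ωB97M-V/def2-TZVP//B3LYP-D3(BJ)/def2-SVP in the gas phase for the 4-nitrophenyl member, 2.0 kcal/mol, is higher than that for the phenyl member, 0.7 kcal/mol. The blind forecast of 2.0 kcal/mol for the gap by which the phenyl member would lie below the other, both barriers taken in electronic energy above the separated molecules at ωB97M-V/def2-TZVP//B3LYP-D3(BJ)/def2-SVP in the gas phase, came out 0.7 kcal/mol too large, which counts as a hit. Side by side, the barrier in electronic energy above the separated molecules at ωB97M-V/def2-TZVP//B3LYP-D3(BJ)/def2-SVP in the gas phase of the 4-nitrophenyl member lies 1.3 kcal/mol above that of the phenyl member. Beside this stands a second pair of barriers: the barrier in electronic energy above the separated molecules at B3LYP-D3(BJ)/def2-SVP in the gas phase for the 4-nitrophenyl member, -0.4 kcal/mol, is higher than that for the phenyl member, -1.5 kcal/mol.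

Now we go to the saddle points, and we need one more convention: the bond orders are of Wiberg's kind, in the IAO basis, at B3LYP-D3(BJ)/def2-SVP. The nitro group belongs to the ring on C2, and C2-C6 is the bond we ask about next. The two transition states have C2-C6 measuring 2.56 Å at the transition state of the phenyl member and C2-C6 measuring 2.59 Å at the transition state of the 4-nitrophenyl member. At the methylene end stands C7-C8, and C7-C8 at the transition state of the phenyl member, 2.38 Å, is longer than that bond at the transition state of the 4-nitrophenyl member, 2.29 Å. Inside each member, C2-C6 at the transition state of the phenyl member, 2.56 Å, is longer than C7-C8, 2.38 Å, and C2-C6 at the transition state of the 4-nitrophenyl member, 2.59 Å, is longer than C7-C8, 2.29 Å. How far has each bond come? The two members are about the same in the share of its change in bond order that C2-C6 has made and the share of its change in bond order that C7-C8 has made, all at the transition state. The transition state is early in both members.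

Both paths close the ring and end at the products, `C[C:6]1=[CH:8][CH2:7][N:9](C)[C@@H:2]1[c:1]1ccc([N+](=O)[O-])cc1` and `C[C:6]1=[CH:8][CH2:7][N:9](C)[C@H:2]1c1ccccc1`: the reaction energy in electronic energy between the separate, relaxed molecules of the two sides at ωB97M-V/def2-TZVP//B3LYP-D3(BJ)/def2-SVP in the gas phase for the phenyl member, -88.6 kcal/mol, is lower than that for the 4-nitrophenyl member, -86.5 kcal/mol. And does the C7-C8 distance go along with the barrier here? In this pair the lower barrier in electronic energy above the separated molecules at ωB97M-V/def2-TZVP//B3LYP-D3(BJ)/def2-SVP in the gas phase goes with the longer C7-C8 distance at the transition state.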